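`COC(=O)[C:8]1=[C:4](Br)[N:10](C)[C:9](=[O:5])[C:2]1=[O:7]>>COC(=O)[C:8](/[C:4](Br)=[N:10]/C)=[C:2]=[O:7].[C-:9]#[O+:5]`

`COC(=O)[C:8]1=[C:4](c2ccccc2F)[N:10](C)[C:9](=[O:5])[C:2]1=[O:7]>>COC(=O)[C:8](/[C:4](c1ccccc1F)=[N:10]/C)=[C:2]=[O:7].[C-:9]#[O+:5]`

Read from left to right, both reactions drawn here are of one class: each is a loss of carbon monoxide from a pyrrole-2,3-dione to an imidoylketene.

The single change between the two structures is the group on C4: a bromine atom in the bromo member, a 2-fluorophenyl group in the 2-fluorophenyl member. In that aryl group, fluorine stands on the ring carbon adjacent to the carbon bonded to C4. Each reactant contains a five-membered ring of one nitrogen atom and four carbon atoms. Within this ring, N10 carries a methyl group and is bonded to C4 and C9. C9 and C2 are adjacent carbonyl carbons, bearing O5 and O7 respectively. C8 carries a methyl ester group and is joined to C4 by a double bond. In both members, N10-C9 and C9-C2 break, and the ring opens. C9 departs with O5 as carbon monoxide. As drawn, no bond forms between atoms that were previously unbonded. C9-O5 rises to a triple bond; among the remaining ring atoms, N10-C4 rises to a double bond, C2-C8 rises to a double bond, and C8-C4 drops to a single bond. The changed group therefore stands next to N10, an atom whose bond to C9 is lost, and its own bond to C4 is drawn alike on both sides. The second product is an open-chain imidoylketene. Its ketene unit runs through C8, C2 and O7, with the methyl ester group on C8. Its imine unit joins C4, which keeps the changed group, to the methylated N10.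

No lower barrier is named where the two lie within 1.0 kcal/mol; both members' barriers are counted from the reactant at its lowest located minimum; every barrier below is computed at B3LYP-D3(BJ)/def2-SVP in the gas phase; both kinds of energy rest on the geometries computed at B3LYP-D3(BJ)/def2-SVP, and the harmonic frequencies are computed there too; 298.15 K and 1 atm, ideal gas, are the conditions of the free energies.

In electronic energy the calculation gives 41.0 kcal/mol for the bromo member and 45.4 kcal/mol for the 2-fluorophenyl member: the bromo member has the lower one, by 4.4 kcal/mol.

The bromo member comes to a barrier of 36.5 kcal/mol in free energy, the 2-fluorophenyl member to one of 41.1 kcal/mol; between the two lies a gap of 4.6 kcal/mol, the bromo member being the lower.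

With the change of the kind of energy the bromo member's barrier moves by -4.5 kcal/mol and the 2-fluorophenyl member's by -4.3 kcal/mol: the gap (the 2-fluorophenyl member's barrier less the bromo member's) goes from +4.4 kcal/mol to +4.6 kcal/mol and so moves by 0.2 kcal/mol.

Among 202 counted pairs that 139 reactions of the class form, by size, the median move is 4.6 kcal/mol for a barrier and 0.3 kcal/mol for a gap, and eight gaps of ten move by 0.8 kcal/mol or less; among the 139 pairs with a called gap in electronic energy the order is the same in free energy for 133, the other way round for none and too close to call for 6; the count holds this pair too.

As for a further pair of this class, the gap in free energy is estimated as the gap in electronic energy, plus or minus 0.8 kcal/mol in eight cases of ten; the barriers themselves move at least twice as far: 4.6 kcal/mol in the median against 0.3 kcal/mol; how true the harmonic treatment is lies outside these numbers.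

For this pair the gap's move is 0.2 kcal/mol: within the 0.8 kcal/mol of eight in ten; the bromo member has the lower barrier in electronic energy and in free energy alike: the order holds.

How often such an estimate holds was counted on some computed cases of the class; for further cases it may hold less often.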